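`C[N:5]([Cl:8])[B-:9]1([c:1]2ccc(C#N)cc2)OCCO1`

The reactant is a borate with three kinds of neighbour at the reacting centre. B9 carries the formal negative charge and has four substituents: C1 of a benzene ring, N5, and two ring oxygens linked by a two-carbon chain. The cyano group stands para to C1 on that benzene ring. N5 carries a methyl group and Cl8.

The step as drawn is `C[N:5]([Cl:8])[B-:9]1([c:1]2ccc(C#N)cc2)OCCO1>>C[N:5]([B:9]1OCCO1)[c:1]1ccc(C#N)cc1.[Cl-:8]`.

The step drawn here, read from left to right, is a shift of carbon from boron to nitrogen with loss of chloride.

Three bonds change: C1-N5 forms, C1-B9 breaks and N5-Cl8 breaks. In the product N5 bears the methyl group, C1 and B9; B9 carries no formal charge, and Cl8 departs as chloride. When one speaks of the barrier for this change, which number is meant? How far does that number move with the kind of energy, with the level of theory and with the medium? And where does the step end?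

The setting, unless another is named: electronic energy, ωB97M-V/def2-TZVP//B3LYP-D3(BJ)/ma-def2-SVP (with p functions on hydrogen), a conductor-like polarizable continuum model of tetrahydrofuran, with a barrier measured from the reactant at its lowest located minimum; the geometries were optimised in that medium too.

For the saddle point between these structures, the calculation finds a 23.0 kcal/mol barrier at ωB97M-V/def2-TZVP//B3LYP-D3(BJ)/ma-def2-SVP (with p functions on hydrogen) in a conductor-like polarizable continuum model of tetrahydrofuran, in electronic energy, above the reactant at its lowest located minimum. With zero-point energy the saddle point stands at a 21.9 kcal/mol barrier at ωB97M-V/def2-TZVP//B3LYP-D3(BJ)/ma-def2-SVP (with p functions on hydrogen) in a conductor-like polarizable continuum model of tetrahydrofuran, in electronic energy with zero-point energy, above the reactant at its lowest located minimum.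

The next term is the heat taken up at constant pressure on going from the starting structure to the saddle point. For this step it comes out as a 22.1 kcal/mol barrier at ωB97M-V/def2-TZVP//B3LYP-D3(BJ)/ma-def2-SVP (with p functions on hydrogen) in a conductor-like polarizable continuum model of tetrahydrofuran, in enthalpy, above the reactant at its lowest located minimum. Free energy with all modes treated as harmonic places the saddle point at a 21.7 kcal/mol barrier at ωB97M-V/def2-TZVP//B3LYP-D3(BJ)/ma-def2-SVP (with p functions on hydrogen) in a conductor-like polarizable continuum model of tetrahydrofuran, in free energy (harmonic, 1 atm), above the reactant at its lowest located minimum, and the change of standard state gives a 21.7 kcal/mol barrier at ωB97M-V/def2-TZVP//B3LYP-D3(BJ)/ma-def2-SVP (with p functions on hydrogen) in a conductor-like polarizable continuum model of tetrahydrofuran, in free energy (harmonic, 1 M), above the reactant at its lowest located minimum. The treatment of the low modes then gives a 21.6 kcal/mol barrier at ωB97M-V/def2-TZVP//B3LYP-D3(BJ)/ma-def2-SVP (with p functions on hydrogen) in a conductor-like polarizable continuum model of tetrahydrofuran, in free energy (low modes after Grimme, 1 atm), above the reactant at its lowest located minimum, and with the other standard state a 21.6 kcal/mol barrier at ωB97M-V/def2-TZVP//B3LYP-D3(BJ)/ma-def2-SVP (with p functions on hydrogen) in a conductor-like polarizable continuum model of tetrahydrofuran, in free energy (low modes after Grimme, 1 M), above the reactant at its lowest located minimum.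

The next question concerns the level of theory, with the structures held as they are. Keeping the structures of the saddle point and of the minima on both sides as B3LYP-D3(BJ)/ma-def2-SVP (with p functions on hydrogen) gave them, the barrier in electronic energy above the reactant at its lowest located minimum in a conductor-like polarizable continuum model of tetrahydrofuran is 13.0 kcal/mol at B3LYP-D3(BJ)/ma-def2-SVP (with p functions on hydrogen), 15.6 kcal/mol at B3LYP-D3(BJ)/def2-TZVP, 19.6 kcal/mol at PBE0-D3(BJ)/def2-TZVP, 21.5 kcal/mol at ωB97X-D/def2-TZVP and 23.0 kcal/mol at ωB97M-V/def2-TZVP.

The medium comes last. Going from the gas phase to a conductor-like polarizable continuum model of tetrahydrofuran at B3LYP-D3(BJ)/ma-def2-SVP (with p functions on hydrogen), both on the geometries optimised in a conductor-like polarizable continuum model of tetrahydrofuran, in electronic energy, lowers the barrier, counted from the reactant at its lowest located minimum, by 6.6 kcal/mol. Likewise, going from the gas phase to a conductor-like polarizable continuum model of dichloromethane at B3LYP-D3(BJ)/ma-def2-SVP (with p functions on hydrogen), both on the geometries optimised in a conductor-like polarizable continuum model of tetrahydrofuran, in electronic energy, lowers the barrier, counted from the reactant at its lowest located minimum, by 6.9 kcal/mol. Finally, going from the gas phase to a conductor-like polarizable continuum model of water at B3LYP-D3(BJ)/ma-def2-SVP (with p functions on hydrogen), both on the geometries optimised in a conductor-like polarizable continuum model of tetrahydrofuran, in electronic energy, lowers the barrier, counted from the reactant at its lowest located minimum, by 8.1 kcal/mol.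

The step has a -74.9 kcal/mol reaction energy at B3LYP-D3(BJ)/ma-def2-SVP (with p functions on hydrogen) in a conductor-like polarizable continuum model of tetrahydrofuran, in electronic energy, between the minima at the two ends of the path. It also has a -66.2 kcal/mol reaction energy at ωB97M-V/def2-TZVP//B3LYP-D3(BJ)/ma-def2-SVP (with p functions on hydrogen) in a conductor-like polarizable continuum model of tetrahydrofuran, in electronic energy, between the minima at the two ends of the path.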